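The forecaster saw the two drawn reactants, the drawn product, the bonds that change, and the method and medium asked about; it saw no computed energy, length or bond order. The reaction reads `N#C[C:5]#[N+:9][O-:2].O=[N+]([O-])/[CH:1]=[CH:3]/C(F)(F)F>>N#C[C:5]1=[N:9][O:2][C@@H:3](C(F)(F)F)[C@@H:1]1[N+](=O)[O-]`. As to the names, partner A is `N#C[C:5]#[N+:9][O-:2]`, which bears O2, C5 and N9, and partner B is `O=[N+]([O-])/[CH:1]=[CH:3]/C(F)(F)F`, which bears C1 and C3. In partner A a cyano group sits on C5, and C5 is joined through N9 to the terminal oxygen O2, which is drawn with a negative formal charge next to a positive one on N9. In partner B the nitro group stands on C1 and the trifluoromethyl group on C3, on opposite sides of the double bond between them. C5-C1 forms and O2-C3 forms, so a five-membered ring closes in the product, made of C5, N9, O2, C3 and C1.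

The forecaster reasoned that the cyano group would pull electron density out of partner A. It reasoned that the nitro and trifluoromethyl groups would do the same to the double bond of partner B. With both partners depleted in this way, the forecaster expected the usual electronic acceleration of a polar addition to be muted. Against that, it assumed that a linear partner A would be cheap to bend, and that the trans alkene would be easy to approach. The barrier was therefore expected to fall in the middle of the usual range for additions of this type, and the forecaster thought that counting from the preformed complex would add something to it. For the geometry, the forecaster mistakenly argued that the nitro group should make C1 the better acceptor for C5, whereas a nitro group makes the far alkene carbon, here C3, the electrophilic one. The carbon-carbon contact was accordingly expected to be the tighter one, and the forecaster thought that the oxygen contact to the carbon bearing the trifluoromethyl group would remain noticeably longer. Since the forecaster judged the reaction to be strongly exothermic, with long forming bonds, it expected an early transition state.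

The geometry comes next. At the saddle point the reacting atoms form a ring of five atoms, and the vibrational analysis yields a single imaginary frequency of 421i cm-1. The optimised structure has a C5-C1 distance of 2.21 Å at the transition state; the forecast of 2.20 Å for C5-C1 is 0.01 Å shorter than the calculated value and counts as a hit. The same bond ends at a C5-C1 distance of 1.51 Å at the product end of the path. For the second contact the calculation finds an O2-C3 distance of 2.22 Å at the transition state. On this length, the forecast of 2.50 Å for O2-C3 is 0.28 Å longer than the calculated value. In the ring as finally closed the structure shows an O2-C3 distance of 1.44 Å at the product end of the path.

How far have the bonds come at the saddle point? A convention is needed here: by bond order is meant the Wiberg bond order in the IAO basis, by charge the IAO charge, at B3LYP-D3(BJ)/def2-SVP. Among the forming bonds, the bond order of C5-C1 at the transition state, 0.29, and that of O2-C3, 0.25, are about the same. The bonds within the partners show a bond order of 2.00 for C5-N9 at the transition state, a bond order of 1.57 for C1-C3 and a bond order of 1.48 for N9-O2. In terms of progress, on average the two forming bonds stand at 28% of their change in bond order. The blind forecast that the transition state would be early holds: the transition state is early.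

What does it cost to reach this geometry? The convention for energies is this: unless something else is named, an energy here is an enthalpy at ωB97M-V/def2-TZVP on geometries from B3LYP-D3(BJ)/def2-SVP in the gas phase, and a barrier is counted from the complex of the two partners. Bending the linear molecule takes 19.4 kcal/mol of electronic energy to distort partner A into its transition-state shape at B3LYP-D3(BJ)/def2-SVP in the gas phase. The alkene requires 5.9 kcal/mol of electronic energy to distort partner B into its transition-state shape at B3LYP-D3(BJ)/def2-SVP in the gas phase. Set against these costs is an electronic interaction energy of -15.0 kcal/mol between the two distorted partners at the transition state at B3LYP-D3(BJ)/def2-SVP in the gas phase. The ring closure itself comes with a -42.4 kcal/mol reaction energy in enthalpy between the minima at the two ends of the path at ωB97M-V/def2-TZVP//B3LYP-D3(BJ)/def2-SVP in the gas phase. From the free molecules the climb appears as a barrier in electronic energy above the separated molecules at B3LYP-D3(BJ)/def2-SVP in the gas phase that comes to 10.4 kcal/mol. Counted from the complex, the computed path has a barrier in enthalpy above the complex of the two partners at ωB97M-V/def2-TZVP//B3LYP-D3(BJ)/def2-SVP in the gas phase that comes to 16.5 kcal/mol. Regarding this height, the blind forecast of 14.0 kcal/mol for the barrier in enthalpy above the complex of the two partners at ωB97M-V/def2-TZVP//B3LYP-D3(BJ)/def2-SVP in the gas phase lies 2.5 kcal/mol under the calculated value.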